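Which bonds have to be made and broken in `C[C@@H]1[C@@H](C(=O)N(C)C)[C@H:9]2[CH:6]=[CH:2][C@@H:4]1[N:5]=[N:3]2>>C[C@@H]1[C@@H](C(=O)N(C)C)[CH:9]=[CH:6][CH:2]=[CH:4]1.[N:5]#[N:3]`? The step drawn here, read from left to right, is a retro-Diels-Alder loss of dinitrogen from the bicyclic adduct of an azine and an alkene. Two single bonds break, C4-N5 and N3-C9, and no new bond joins atoms that were apart.

What does the reactant hold at these atoms? N5 and N3 are joined by a double bond and form a bridge between C4 and C9. C4 bears one hydrogen and is also bonded to C2 and to the ring carbon that carries the methyl group. C9 bears one hydrogen and is also bonded to C6 and to the ring carbon that carries the dimethylamide group. C6 and C2 are joined by a double bond, and each bears one hydrogen.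

What is new in the products? N5-N3 rises to a triple bond in `N#N`. In `C[C@H]1[CH:4]=[CH:2][CH:6]=[CH:9][C@@H]1C(=O)N(C)C`, C4-C2 and C9-C6 rise to double bonds, C6-C2 drops to a single bond, and C4 and C9 each bear one hydrogen and two carbon neighbours. This carbon skeleton is a single six-membered ring.

Both barriers are electronic energies in the gas phase, counted from the reactant at its lowest located minimum, on geometries from B3LYP-D3(BJ)/def2-SVP. +0.4 kcal/mol: by so much this step's barrier moves from B3LYP/def2-SVP, 6.3 kcal/mol, to B3LYP-D3(BJ)/def2-SVP, 6.7 kcal/mol. The class's own record, 376 steps computed alike: a median move of +0.3 kcal/mol, eight of ten from +0.1 kcal/mol to +0.6 kcal/mol: this step lies inside that span. A small median move, +0.3 kcal/mol: the allowance is what to mind; what carries over to a next step computed alike is the barrier at B3LYP/def2-SVP plus the class's median, with an allowance of 0.3 kcal/mol, as an estimate of the barrier at B3LYP-D3(BJ)/def2-SVP: of the steps counted, eight of ten or more bear that out. Left as it stands, this step's 6.3 kcal/mol at B3LYP/def2-SVP lies 0.4 kcal/mol from its barrier at B3LYP-D3(BJ)/def2-SVP; adding the median gives 6.6 kcal/mol and leaves 0.1 kcal/mol: within the allowance. This step belongs to the 376 steps counted.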